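Start with the groups on the reacting atoms, as drawn in `[CH:5]#[N+:4][CH2-:3].FC(F)C[C:7]#[CH:8]>>FC(F)C[C:7]1=[CH:8][CH2:3][N:4]=[CH:5]1`. The step drawn here, read from left to right, is a 1,3-dipolar cycloaddition of a nitrile ylide to an alkyne. What does the ylide `[CH:5]#[N+:4][CH2-:3]` bring? It brings a chain of three atoms: C5 bears one hydrogen and a triple bond to N4, N4 carries the positive formal charge, and C3 is a methylene end with the negative formal charge. And the alkyne `[CH:8]#[C:7]CC(F)F`? Its C8 bears one hydrogen, and C7 bears the difluoroethyl group, whose methylene stands next to C7. Which bonds must you draw? Two bonds form: C5-C7 joins the ylide to the substituted alkyne carbon, and C3-C8 joins it to the terminal one. The product `FC(F)C[C:7]1=[CH:8][CH2:3][N:4]=[CH:5]1` has a new five-membered ring with no formal charges; C7 and C8 now share a double bond, C5 bears a double bond to N4, and C3 is a ring methylene.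

The two barriers are taken from the separated molecules; one level serves throughout, B3LYP-D3(BJ)/def2-SVP, for geometries and harmonic frequencies too; free energies are for ideal gases at 1 atm each, 298.15 K; in this class two molecules meet at the saddle point. Three terms lead from the electronic barrier to the free energy of activation: zero-point energy, thermal enthalpy, and minus the temperature times the entropy, each as a change. This step's barrier goes from 6.1 kcal/mol in electronic energy to 18.3 kcal/mol in free energy: by +12.2 kcal/mol. At the saddle point the two partners travel and tumble as one body; the free motion that is lost shows in the entropy term, +11.6 kcal/mol by itself. 167 of this class's steps give a median correction of +12.6 kcal/mol; their middle four fifths span +11.6 kcal/mol to +13.7 kcal/mol; the step told here lies inside that range. Adding 12.6 kcal/mol to the electronic barrier of each of these steps gave the one in free energy to within 1.1 kcal/mol in at least four cases in five: the margin to keep. Here: 18.7 kcal/mol by the sum, 18.3 kcal/mol by the calculation: 0.4 kcal/mol apart, inside the margin.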